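In `[CH3:4][OH:1].C[C:6](C)=[N:5]c1ccncc1>>[CH2:4]=[O:1].C[CH:6](C)[NH:5]c1ccncc1`, H4-C6 forms and H1-N5 forms, while H4-C4 breaks and O1-H1 breaks. As drawn, from left to right, this step is an uncatalysed transfer of two hydrogens from an alcohol to an imine. On the left stand methanol, `[CH3:4][OH:1]`, and the imine `C[C:6](C)=[N:5]c1ccncc1`. On the right stand formaldehyde, `[CH2:4]=[O:1]`, and the amine `C[CH:6](C)[NH:5]c1ccncc1`. H4 passes from C4 to C6, and H1 passes from O1 to N5. C4-O1 rises to a double bond, and C6-N5 drops to a single bond. In methanol, C4 carries three hydrogens, H4 among them, and O1 carries H1. Formaldehyde has two hydrogens on C4 and none on O1. In the imine, C6 carries two methyl groups, and N5 carries a pyridine ring, attached through the ring carbon opposite the ring nitrogen. That ring has six atoms, one of them nitrogen. C6 has three neighbours on the left and four on the right, and N5 has two neighbours on the left and three on the right. Neither side carries a formal charge. The geometries come from B3LYP-D3(BJ)/def2-SVP and stay the same at both levels; all energies are electronic energies in the gas phase; each reaction energy is taken between the separate, relaxed molecules of the two sides. This step's reaction energy reads -4.1 kcal/mol at B3LYP-D3(BJ)/def2-SVP and -1.4 kcal/mol at ωB97M-V/def2-TZVP; that is a shift of +2.7 kcal/mol. In this class, with 168 steps counted, the shift has its median at +1.7 kcal/mol; +0.2 kcal/mol to +2.8 kcal/mol holds eight of ten; this step is among those counted and lies inside that span. On a further step of the class, add 1.7 kcal/mol to the value at B3LYP-D3(BJ)/def2-SVP, and the result estimates its reaction energy at ωB97M-V/def2-TZVP, with a margin of 1.5 kcal/mol (how far the span above reaches from its median); the margin is on the shift between the two levels alone, not on how accurate either level is. This step by the rule: -4.1 kcal/mol plus 1.7 kcal/mol comes to -2.4 kcal/mol, where ωB97M-V/def2-TZVP gives -1.4 kcal/mol, a gap of 1.0 kcal/mol, inside the margin.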